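Which groups sit on the reacting atoms? The reaction as drawn is `COCc1cccc([C:1]#[N+:8][S-:9])c1.[CH:3]#[CH:4]>>COCc1cccc(-[c:1]2[n:8][s:9][cH:4][cH:3]2)c1`. C1 is the carbon of the nitrile sulfide unit, and it bears a benzene ring. The methoxymethyl group stands on that ring, meta to C1, and none of its bonds changes as drawn. N8 lies between C1 and S9, and S9 is the end of the unit and bears no other group. N8 carries the formal plus charge and S9 the formal minus charge. The partner is acetylene, in which C3 and C4 each bear one hydrogen and no other group.

Which end of the acetylene goes where? C3 and C4 differ in their labels alone, so a single ring product is drawn, whichever carbon meets C1.

What ring comes out? Read around the product: C1, N8, S9, C4, C3 and back to C1. That makes five ring atoms, and the ring is an isothiazole. The benzene ring stays on C1, and C3 and C4 each keep their hydrogen. The product is drawn with no formal charges.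

Which bonds must change? Two bonds form, and they are the ones that close the ring: C1-C3 forms, and S9-C4 forms. C1-N8 and C3-C4 are triple bonds on the left of the arrow and ring bonds on the right. The nitrogen-sulfur bond stands on both sides, and no bond is drawn as breaking.

Each number in a solvent rests on single points at the gas-phase geometries, in electronic energy at B3LYP-D3(BJ)/def2-SVP, and is set against the gas phase; the barrier is counted from the complex of the two partners; up to 0.5 kcal/mol counts as about the same. For this ring closure the calculation finds a barrier of 14.3 kcal/mol in the gas phase.

With the conductor-like model, acetonitrile lowers the barrier by 0.2 kcal/mol; toluene lowers it by 0.2 kcal/mol: both count as about the same as in the gas phase. With SMD, acetonitrile lowers the barrier by 0.5 kcal/mol; toluene lowers it by 0.1 kcal/mol: both count as about the same as in the gas phase.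

Which of the two continuum models is used, the conductor-like one or SMD, moves the barrier by no more than 0.5 kcal/mol for either solvent.

The charges are IAO charges. The labelled atoms are C1, the nitrile sulfide carbon that bears the benzene ring, N8 and S9, the nitrogen and sulfur of that unit, and C3 and C4, the two acetylene carbons; at them C1-C3 and S9-C4 form, and C1-N8 and C3-C4 go from triple bonds as drawn to ring bonds. Signs aside, the labelled atoms bear about as much charge at the transition state as at the reactant end of the path. In every 100 steps computed alike whose labelled atoms bear about as much charge, signs aside, at the transition state, acetonitrile in the conductor-like model lowers the barrier in 47, raises it in 18 and leaves it about the same in 35: this step belongs to the 35 with about the same barrier; in SMD acetonitrile leaves this step's barrier about the same.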